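`CC(C)(C)c1cccc(=[S:2])[nH:9]1.[OH2:8]`

Let us begin with what sits around the reacting atoms. On the left we have a six-membered ring with one nitrogen, N9, and that nitrogen carries H9. One ring carbon next to N9 bears a tert-butyl group; the other ring carbon next to N9 bears S2 through a double bond. The second partner is a single water molecule, whose oxygen O8 carries H8. We write the step out on the board: `CC(C)(C)c1cccc(=[S:2])[nH:9]1.[OH2:8]>>CC(C)(C)c1cccc([SH:2])[n:9]1.[OH2:8]`.

As drawn, from left to right, this step is a tautomerisation by a 1,3-proton shift over one relay molecule.

Reading across the arrow, we can list what must happen. Two bonds break, H9-N9 and O8-H8. Two bonds form, H9-O8 and S2-H8. On the right, N9 stands bare of hydrogen, S2 carries the former H8 and is singly bonded to its ring carbon, and O8 carries the former H9. So O8 both gives up a hydrogen and takes one up, and the tert-butyl group lies outside all four changing bonds.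

To follow this we need a common language for energies and bonds. The level here is B3LYP-D3(BJ)/ma-def2-SVP (with p functions on hydrogen) in a conductor-like polarizable continuum model of water and the kind of energy electronic energy, save where another is named; a barrier is measured from the complex of the two partners; the geometries were optimised in that medium too. By bond order is meant the Wiberg bond order in the IAO basis.

Watching H9 between N9 and O8, and H8 between O8 and S2, we find that 26% of the way along the stretch of the path in which the bonds change the electronic energy at B3LYP-D3(BJ)/ma-def2-SVP (with p functions on hydrogen) in a conductor-like polarizable continuum model of water lies 4.7 kcal/mol above the complex of the two partners; H9-O8 measures 1.58 Å (bond order 0.15), S2-H8 measures 1.94 Å (0.20), H9-N9 measures 1.05 Å (0.73), O8-H8 measures 1.00 Å (0.69).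

Now the open matters, taken one at a time. Where on this stretch does the transition state lie? 52% of the stretch of the path in which the bonds change lies before the transition state. How high is that saddle point? It carries a barrier of 18.8 kcal/mol at B3LYP-D3(BJ)/ma-def2-SVP (with p functions on hydrogen) in a conductor-like polarizable continuum model of water, in electronic energy, above the complex of the two partners. The same geometry carries a barrier of 19.7 kcal/mol at ωB97M-V/def2-TZVP//B3LYP-D3(BJ)/ma-def2-SVP (with p functions on hydrogen) in a conductor-like polarizable continuum model of water, in electronic energy, above the complex of the two partners. How far have the four bonds moved by then, in bond order? At the transition state the four forming and breaking bonds stand, on average, at 61% of their change in bond order; under 40% counts as early and over 60% as late, so it is late; the per cent of the stretch measures something else, the place on the way.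

We turn to the pairs that share a hydrogen: H9-N9 with H9-O8, and O8-H8 with S2-H8. Do the two bonds on each hydrogen change together or one after the other? Along the path H9-O8 and H9-N9 change together, and along the path S2-H8 and O8-H8 change together. Along the path the bonds change in one stage. For the pair on H9, H9-N9 has made half of its change by 43% of the stretch of the path in which the bonds change, and H9-O8 has made half of its change by 43% of that stretch. For the pair on H8, O8-H8 has made half of its change by 53% of that stretch, and S2-H8 has made half of its change by 53% of that stretch.

Looking again at S2 and H8, and at O8 and H9, we find that 93% of the way along the stretch of the path in which the bonds change the electronic energy at B3LYP-D3(BJ)/ma-def2-SVP (with p functions on hydrogen) in a conductor-like polarizable continuum model of water lies 12.3 kcal/mol above the complex of the two partners; H9-O8 measures 1.00 Å (bond order 0.71), S2-H8 measures 1.37 Å (0.87), H9-N9 measures 1.71 Å (0.17), O8-H8 measures 1.77 Å (0.10). The calculation gives the step a reaction energy of 11.1 kcal/mol at B3LYP-D3(BJ)/ma-def2-SVP (with p functions on hydrogen) in a conductor-like polarizable continuum model of water, in electronic energy, between the minima at the two ends of the path.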